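Note to self, groups on the reacting atoms first, straight from the drawing: `CC(=O)[C:3]#[N+:8][O-:7].CCO[C:2]#[CH:6]>>CCO[c:2]1[c:3](C(C)=O)[n:8][o:7][cH:6]1`. The step drawn here, read from left to right, is a 1,3-dipolar cycloaddition of a nitrile oxide to an alkyne.

On the left, C3 of the nitrile oxide carries an acetyl group and is triple-bonded to N8, which has the formal plus charge; O7, at the end of that chain, has the formal minus charge. The partner is an alkyne with an ethoxy group: the ether oxygen sits on C2, while C6 is the terminal carbon and bears one hydrogen. The right side is a single neutral molecule, an isoxazole, with no formal charges drawn and a five-membered ring of C2, C3, N8, O7 and C6. Two bonds are new there: C3-C2 joins the nitrile carbon to the ethoxy-bearing alkyne carbon, and O7-C6 joins the oxygen to the terminal alkyne carbon. No bond breaks in the drawing. C3-N8 and C2-C6, triple on the left, stand as ring bonds on the right. In the product, the acetyl group on C3 and the ethoxy group on C2 are on neighbouring ring carbons.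

One set of geometries, optimised at B3LYP-D3(BJ)/def2-SVP, serves both levels; the energies are electronic, in the gas phase; reaction energies are differences between the separate, relaxed molecules of the two sides. This step's reaction energy reads -85.2 kcal/mol at B3LYP-D3(BJ)/def2-SVP and -79.2 kcal/mol at B3LYP-D3(BJ)/def2-TZVP; the shift is +6.0 kcal/mol. Within the class, over 231 counted steps, the shift has its median at +6.5 kcal/mol; +5.4 kcal/mol to +7.7 kcal/mol holds eight of ten; among those counted, this step lies inside that span. Given a further step of the class, add 6.5 kcal/mol to its reaction energy at B3LYP-D3(BJ)/def2-SVP to estimate the one at B3LYP-D3(BJ)/def2-TZVP; 1.2 kcal/mol is the margin, that span's farthest reach from its median; such a margin covers the move from one level to the other and says nothing of the error left at the second. For this step the rule yields -85.2 kcal/mol plus 6.5 kcal/mol, that is -78.7 kcal/mol; the value computed at B3LYP-D3(BJ)/def2-TZVP is -79.2 kcal/mol, 0.5 kcal/mol away, inside the margin.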